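`C=[C:2]([C:7](=O)O)[C:3](C)=[O:1]`

Four atoms make up the ring in which this rearrangement takes place: O1, C3, C2 and C7. In the reactant `C=[C:2]([C:7](=O)O)[C:3](C)=[O:1]` three of the ring's sides are bonds as drawn. C3 carries a methyl group and is doubly bonded to O1; C3 is singly bonded to C2; and C2, which also bears a terminal methylene group through a double bond, holds the carboxyl carbon C7. The fourth side, between C7 and O1, is open. In the product `C=[C:2]=[C:3](C)[O:1][C:7](=O)O` the carboxyl group has moved from carbon to oxygen. The whole change is written as `C=[C:2]([C:7](=O)O)[C:3](C)=[O:1]>>C=[C:2]=[C:3](C)[O:1][C:7](=O)O`.

Read off the drawn structures, C7-O1 forms and C7-C2 breaks. C3-C2 rises to a double bond, so that C2 becomes the central carbon of an allene, and C3-O1 drops to a single bond. The carboxyl carbon thus exchanges one partner for another across a ring of four reacting atoms.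

Several questions are open at this stage. How high does the energy stand at the top of the path? Where in the stretch of bond change does the transition state lie? How long are C7-O1 and C7-C2 at each end of that stretch, and what bond orders do they carry there? Does the path pass through any resting place between the two ends?

Two conventions are needed for what comes next. On the energies, what follows is electronic energy at B3LYP-D3(BJ)/def2-SVP in the gas phase wherever nothing else is named, with each barrier counted from the minimum at the reactant end of the path. On the bonding, the bond orders are of Wiberg's kind, in the IAO basis.

The place to start is the reactant end of the stretch, and the things to look at there are the open side of the ring and the bond that holds the carboxyl group on carbon. In the calculation, 2% into the stretch of the path in which the bonds change, the electronic energy at B3LYP-D3(BJ)/def2-SVP in the gas phase stands at 16.5 kcal/mol above the minimum at the reactant end of the path; C7-O1 is 2.21 Å long (bond order 0.05), C7-C2 is 1.56 Å long (0.91).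

The next matter is the top of the path and its position. According to the computed path, the transition state lies at 61% of the stretch of the path in which the bonds change. Taking the bond changes as the yardstick, judged by how far the bond changes have come, the transition state is late. On the question of a resting place, the path runs in one stage.

For the two bonds at C7, the computed bond orders locate a midpoint for each. For the new bond, C7-O1 reaches half of its change at 54% of the stretch of the path in which the bonds change. For its counterpart, C7-C2 reaches half of its change at 57% of that stretch.

The height of the saddle point is available at two levels on the same geometry. The path's own level yields a 67.4 kcal/mol barrier in electronic energy above the minimum at the reactant end of the path at B3LYP-D3(BJ)/def2-SVP in the gas phase. The single-point treatment returns a 68.8 kcal/mol barrier in electronic energy above the minimum at the reactant end of the path at ωB97M-V/def2-TZVP//B3LYP-D3(BJ)/def2-SVP in the gas phase.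

What remains is the product end of the stretch, where the same two distances at C7 are again the quantities to inspect. At that end, 99% into the stretch of the path in which the bonds change, the electronic energy at B3LYP-D3(BJ)/def2-SVP in the gas phase stands at 36.7 kcal/mol above the minimum at the reactant end of the path; C7-O1 is 1.38 Å long (bond order 0.94), C7-C2 is 2.49 Å long (0.01).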